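What could the forecaster see? It saw the structures, the bonds that change, the level, the medium and the question asked. It saw no number of the calculation. I start from the same place, with the structures on the table.

Here is the step: `Clc1cccc([N:8]=[N+:3]=[N-:7])c1.CC(=O)[C:2]#[CH:1]>>CC(=O)[c:2]1[n:8](-c2cccc(Cl)c2)[n:3][n:7][cH:1]1`.

As drawn, from left to right, this step is a 1,3-dipolar cycloaddition of an azide to an alkyne.

Partner A is `[N-:7]=[N+:3]=[N:8]c1cccc(Cl)c1`, which bears N3, N7 and N8, and partner B is `[CH:1]#[C:2]C(C)=O`, which bears C1 and C2.

I read the drawing slowly. N8 carries the aryl ring, and that ring carries a chlorine. C2 carries the acetyl group. C1 is the terminal carbon and carries the hydrogen. Two bonds form, N8-C2 and N7-C1. The product is a ring of five atoms. So the acetyl group ends up on the ring carbon next to the nitrogen with the aryl ring. That is all the drawing gives me. The rest of this opening belongs to the forecaster.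

The forecaster reasoned that the acetyl group would draw density from the triple bond and would make C1 its electrophilic end. It mistook N7 for the nucleophilic end of partner A, which in an azide is the substituted nitrogen, here N8, and it reasoned that the chloro substituent would dampen N8. So the forecaster expected N7-C1 to be the strong, leading interaction. It expected N8-C2 to stay the longer contact at the saddle point. The forecaster guessed a separate length for each of the two.

Then came the look of the saddle point. The forecaster judged both forming bonds to be still long against their final single bonds. It pictured an alkyne that had hardly bent and an azide that had distorted only a little. It concluded that the transition state would be early.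

The height came last. The forecaster thought of partner B as an activated alkyne and judged the barrier from that. It expected the count from the weakly bound complex to add to the height.

Now I turn to the calculation. I take geometry before energy, one bond at a time.

The optimised saddle point has N7-C1 at 2.04 Å at the transition state. The forecast of 2.15 Å for N7-C1 proved 0.11 Å too long, which counts as a hit.

I go to the other forming bond. The same structure has N8-C2 at 2.26 Å. The forecast of 2.30 Å for N8-C2 proved 0.04 Å too long, which counts as a hit.

I want a scale for those two distances. The finished ring has N7-C1 at 1.35 Å at the product end of the path and N8-C2 at 1.37 Å.

Lengths are one measure, and I need a second one. By bond order is meant the Wiberg bond order in the IAO basis, by charge the IAO charge, at B3LYP-D3(BJ)/def2-SVP. On this measure the saddle point has N7-C1 with a bond order of 0.37 at the transition state and N8-C2 with a bond order of 0.23.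

The partners have bonds of their own to watch. As drawn, N3-N7 starts as a double bond in the azide and C2-C1 starts as the triple bond. The calculation has N3-N7 with a bond order of 2.09 and C2-C1 with a bond order of 2.48.

Next I ask how far along the path this point stands. N7-C1 stands at 26% of its change in bond order, and N8-C2 stands at 19% of its change in bond order. The two forming bonds have made 23% of their change in bond order on average. The blind forecast that the transition state would be early holds: the saddle point is early.

The two forming bonds also have a joint measure, and here it is a synchronicity of 0.84 at the transition state. Along the path the bonds change in one stage.

I look at the orbitals next. The gap from the HOMO of partner B to the LUMO of partner A at B3LYP-D3(BJ)/def2-SVP, 6.1 eV, is larger than the gap from the HOMO of partner A to the LUMO of partner B at B3LYP-D3(BJ)/def2-SVP, 4.8 eV.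

Energies are all that remain, so I fix their convention now. The setting, unless another is named: electronic energy with zero-point energy, ωB97M-V/def2-TZVP//B3LYP-D3(BJ)/def2-SVP, the gas phase, with a barrier measured from the complex of the two partners.

I look at the two ends of the path. The calculation has a reaction energy of -60.9 kcal/mol between the minima at the two ends of the path, in electronic energy with zero-point energy at ωB97M-V/def2-TZVP//B3LYP-D3(BJ)/def2-SVP in the gas phase.

Then I split the climb into its parts. The 19.3 kcal/mol of electronic energy to distort partner A, the 7.2 kcal/mol of electronic energy to distort partner B and the electronic interaction energy of -15.9 kcal/mol between them add up to the barrier of 10.6 kcal/mol in electronic energy above the separated molecules at B3LYP-D3(BJ)/def2-SVP in the gas phase.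

One height remains, the one the forecaster was asked for. The calculation arrives at a barrier that comes to 22.8 kcal/mol above the complex of the two partners, in electronic energy with zero-point energy at ωB97M-V/def2-TZVP//B3LYP-D3(BJ)/def2-SVP in the gas phase. The blind forecast of 18.0 kcal/mol for the barrier in electronic energy with zero-point energy above the complex of the two partners at ωB97M-V/def2-TZVP//B3LYP-D3(BJ)/def2-SVP in the gas phase proved 4.8 kcal/mol too low.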